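Trust the drawing first and nothing else: `C[C@@:6](c1c(F)c(F)c(F)c(F)c1F)([CH2:8][CH:1]=[CH2:2])[CH:5]=[CH2:7]>>C/[C:6](c1c(F)c(F)c(F)c(F)c1F)=[CH:5]\[CH2:7][CH2:2][CH:1]=[CH2:8]`. C6 carries four groups: a methyl group, a pentafluorophenyl ring, the vinyl carbon C5 and the methylene carbon C8. C5 is double-bonded to the methylene end C7. C8 is joined to C1, and C1 is double-bonded to the methylene end C2. Which bonds have to change? C2-C7 forms and C8-C6 breaks. C1-C8 rises to a double bond and C6-C5 rises to a double bond. C2-C1 drops to a single bond and C5-C7 drops to a single bond.

The step drawn here, read from left to right, is a Cope rearrangement.

The forecaster reasoned that nothing else changes here, so the path should run in a single stage. The forecaster reasoned that C6 would carry radical-like character as C8-C6 stretched. The forecaster thought that its methyl group and fluorinated ring should both stabilise that character. The forecaster concluded that C8-C6 would stretch before C2-C7 contracted far, so bond breaking should come first. The forecaster reasoned that the step would run downhill but would still need both termini aligned in a ring; it concluded that the transition state should sit near the middle of the path. The forecaster argued that the two groups on C6 should bring the barrier below that of the unsubstituted rearrangement.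

Now the calculation. Unless something else is named, barriers are counted from the minimum at the reactant end of the path and given in electronic energy, in the gas phase, at B3LYP-D3(BJ)/def2-SVP. The bond orders are of Wiberg's kind, in the IAO basis.

Where do C2-C7 and C8-C6 stand at the start of the stretch? 4% of the way along the stretch of the path in which the bonds change, the electronic energy at B3LYP-D3(BJ)/def2-SVP in the gas phase lies 10.3 kcal/mol above the minimum at the reactant end of the path; C2-C7 measures 2.64 Å (bond order 0.05), C8-C6 measures 1.68 Å (0.88).

Where does the transition state lie? The transition state lies at 49% of the stretch of the path in which the bonds change.

And how do C2-C7 and C8-C6 stand there? 49% of the way along the stretch of the path in which the bonds change, the electronic energy at B3LYP-D3(BJ)/def2-SVP in the gas phase lies 26.1 kcal/mol above the minimum at the reactant end of the path; C2-C7 measures 2.23 Å (bond order 0.36), C8-C6 measures 2.18 Å (0.43). The blind forecast that the transition state would be central holds: early or late is judged here by the bond orders: on average the two forming and breaking bonds have come 46% of their way at the transition state (early under 40%, late over 60%), which makes it central; the place on the way, in per cent of the stretch, is a second measure.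

Do C2-C7 and C8-C6 change in one sweep, or one after the other? C8-C6 reaches half of its change at 45% of the stretch of the path in which the bonds change, and C2-C7 reaches half of its change at 57% of that stretch. The blind forecast that C8-C6 would change before C2-C7 along the path has the numbers leaning in its favour: they put C8-C6 ahead, though not by enough on every measure for a firm call. Turning to the number of stages, the forecast that the path would run in one stage holds: the path has a single stage.

How high is the climb to that saddle point? The calculation returns a 34.3 kcal/mol barrier in electronic energy above the minimum at the reactant end of the path at ωB97M-V/def2-TZVP//B3LYP-D3(BJ)/def2-SVP in the gas phase. Beside it stands a 26.1 kcal/mol barrier in electronic energy above the minimum at the reactant end of the path at B3LYP-D3(BJ)/def2-SVP in the gas phase. The blind forecast of 28.0 kcal/mol for the barrier in electronic energy above the minimum at the reactant end of the path at B3LYP-D3(BJ)/def2-SVP in the gas phase came out 1.9 kcal/mol too high, which counts as a hit.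

What of C2-C7 and C8-C6 at the close of the stretch? 99% of the way along the stretch of the path in which the bonds change, the electronic energy at B3LYP-D3(BJ)/def2-SVP in the gas phase lies 3.1 kcal/mol above the minimum at the reactant end of the path; C2-C7 measures 1.63 Å (bond order 0.92), C8-C6 measures 2.60 Å (0.05). At 99% of that stretch the path is not yet at its end: the energy there lies 13.2 kcal/mol above the minimum at the product end of the path. The calculation records a reaction energy that comes to -10.1 kcal/mol in electronic energy between the minima at the two ends of the path at B3LYP-D3(BJ)/def2-SVP in the gas phase.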